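`Fc1ccc([C@@:1]23O[C@@H:8]([CH:9]=[CH:2]2)[C:5](C(F)(F)F)=[C:6]3C(F)(F)F)cc1`

Let us put the molecule on the board and read it. C1 is a bridgehead carrying the fluorophenyl ring, and it is bonded to the bridging oxygen, to C2 and to C6. C8 is the other bridgehead, with one hydrogen, and it is bonded to the same oxygen, to C9 and to C5. C5 and C6 each carry a trifluoromethyl group and are joined by a double bond; C2 and C9 each carry one hydrogen and are joined by a double bond as well.

We write the whole step out: `Fc1ccc([C@@:1]23O[C@@H:8]([CH:9]=[CH:2]2)[C:5](C(F)(F)F)=[C:6]3C(F)(F)F)cc1>>Fc1ccc(-[c:1]2o[cH:8][c:5](C(F)(F)F)[c:6]2C(F)(F)F)cc1.[CH:2]#[CH:9]`. As drawn, from left to right, this step is a retro-Diels-Alder loss of an alkyne from a 7-oxanorbornadiene to a furan. Two bonds break as drawn, C1-C2 and C8-C9; C2 and C9 leave as acetylene, and the ring holding C1, the oxygen, C8, C5 and C6 remains as the furan.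

From the structures one would expect the two sigma bonds and the two pi systems to change in a single motion. The forecaster expected one stage with no intermediate. The forecaster argued that the barrier should be set by the cost of stretching two sigma bonds against the gain from the furan ring. The forecaster reasoned that forming that ring should pull the barrier down, while bare acetylene and the two trifluoromethyl groups should offer no such help. The forecaster guessed a figure for the barrier from that balance. The forecaster reasoned that the fluorophenyl ring should stabilize any radical or cationic character developing at C1. It concluded that C1-C2 should change before C8-C9. The forecaster expected a central transition state, since strong sigma bonds should have to stretch and the stabilization from the furan should arrive only as the ring forms.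

Now we walk the path from the reactant end. What follows is electronic energy at B3LYP-D3(BJ)/def2-SVP in the gas phase wherever nothing else is named, with each barrier counted from the minimum at the reactant end of the path. By bond order is meant the Wiberg bond order in the IAO basis. We watch C1-C2 and C8-C9 in the calculation, and 2% into the stretch of the path in which the bonds change, the electronic energy at B3LYP-D3(BJ)/def2-SVP in the gas phase stands at 5.6 kcal/mol above the minimum at the reactant end of the path; C1-C2 is 1.69 Å long (bond order 0.88), C8-C9 is 1.59 Å long (0.93). Back at the same two bonds, C1-C2 and C8-C9, 50% into that stretch the energy stands at 33.9 kcal/mol; C1-C2 is 2.18 Å long (bond order 0.38), C8-C9 is 2.04 Å long (0.46). At 50% of that stretch the path is not yet at its end: the energy there lies 27.8 kcal/mol above the minimum at the product end of the path. The calculation gives a reaction energy of 6.1 kcal/mol in electronic energy between the minima at the two ends of the path at B3LYP-D3(BJ)/def2-SVP in the gas phase.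

Where does the transition state lie? The transition state comes at 52% of the stretch of the path in which the bonds change. The blind forecast that the transition state would be central holds: judged by how far the bond changes have come at the transition state, 59% on average (under 40% early, over 60% late), the transition state is central; the per cent of the stretch says where it lies on the way, which is another measure.

Do C1-C2 and C8-C9 change together or one after the other? C1-C2 is half changed at 43% of the stretch of the path in which the bonds change, and C8-C9 is half changed at 49% of that stretch. On that sequence, the blind forecast that C1-C2 would change before C8-C9 along the path has the numbers leaning its way: they put C1-C2 ahead, though not by enough on every measure for a firm call. The forecast that the path would run in one stage holds: the path runs in one stage.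

How high is the climb? The calculation arrives at a 39.7 kcal/mol barrier in electronic energy above the minimum at the reactant end of the path at ωB97M-V/def2-TZVP//B3LYP-D3(BJ)/def2-SVP in the gas phase. Beside it stands a 33.9 kcal/mol barrier in electronic energy above the minimum at the reactant end of the path at B3LYP-D3(BJ)/def2-SVP in the gas phase. The blind forecast of 30.0 kcal/mol for the barrier in electronic energy above the minimum at the reactant end of the path at B3LYP-D3(BJ)/def2-SVP in the gas phase came out 3.9 kcal/mol too low.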